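Notes to self on the formyl shift in `[H]/[N:5]=[N:3]/[N:9](C)[CH:1]=O`, going to `[H]/[N:5]=[N+:3](\[CH:1]=O)[N-:9]C`.

Start with what the drawing shows. C1 is the carbon of a formyl group: it carries one hydrogen and a double bond to oxygen, and in the reactant it hangs on N9. N9 also bears a methyl group and is joined to N3. N3 has a double bond to N5, and N5 carries a hydrogen. In the product the formyl group sits on N3, which is drawn with a positive formal charge, while N9 keeps its methyl group and is drawn with a negative formal charge. So the bookkeeping is short: C1-N3 forms and N9-C1 breaks. N3 and N9 are neighbours, so the formyl carbon moves from one nitrogen to the adjacent one.

What would one expect without numbers? The forecaster reasoned that the charge-separated product should be much less stable than the neutral reactant, so the transition state should come late. The forecaster pictured the shift as an acyl transfer, in which the lone pair on N3 would add to the carbonyl carbon. It reasoned that the old bond to N9 would give way only once the new bond was built up. From this the forecaster expected an addition-like phase and then an elimination-like phase, that is, a path in two stages with C1-N3 changing before N9-C1. For the barrier, the forecaster thought that a three-centre bridging arrangement, a poorly nucleophilic N3, the loss of conjugation between N9 and the formyl group, and the charge separation should all raise the cost.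

Now along the computed path. Two conventions before any number: unless something else is named, an energy here is an electronic energy at B3LYP-D3(BJ)/def2-SVP in the gas phase, and a barrier is counted from the minimum at the reactant end of the path; and by bond order is meant the Wiberg bond order in the IAO basis.

Where do C1, N3 and N9 stand at the reactant end of the stretch? In the calculation, at 1% of the stretch of the path in which the bonds change the electronic energy at B3LYP-D3(BJ)/def2-SVP in the gas phase is 13.8 kcal/mol above the minimum at the reactant end of the path, with C1-N3 at 2.20 Å (bond order 0.03), N9-C1 at 1.42 Å (1.03).

The next thing to look at is the top of the profile. The path's own maximum amounts to a barrier of 55.6 kcal/mol in electronic energy above the minimum at the reactant end of the path at B3LYP-D3(BJ)/def2-SVP in the gas phase. A single-point check on the same geometries gives a barrier of 57.2 kcal/mol in electronic energy above the minimum at the reactant end of the path at ωB97M-V/def2-TZVP//B3LYP-D3(BJ)/def2-SVP in the gas phase. On the height, the blind forecast of 39.0 kcal/mol for the barrier in electronic energy above the minimum at the reactant end of the path at B3LYP-D3(BJ)/def2-SVP in the gas phase came out 16.6 kcal/mol too low.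

Where on the stretch does that maximum lie? The transition state comes at 61% of the stretch of the path in which the bonds change. The blind forecast that the transition state would be late holds: judged by how far the bond changes have come, the transition state is late.

Then the sequence of the two bonds, which is worth checking by their midpoints. C1-N3 reaches half of its change at 55% of the stretch of the path in which the bonds change, and N9-C1 reaches half of its change at 56% of that stretch. As to which bond moves when, the blind forecast that C1-N3 would change before N9-C1 along the path does not hold: along the path C1-N3 and N9-C1 change together. Regarding the form of the profile, the forecast that the path would run in two stages does not hold: the path runs in one stage.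

Finally a look past the top, at the same two distances and bond orders on the product side: at 75% of the stretch of the path in which the bonds change the electronic energy at B3LYP-D3(BJ)/def2-SVP in the gas phase is 49.6 kcal/mol above the minimum at the reactant end of the path, with C1-N3 at 1.53 Å (bond order 0.78), N9-C1 at 2.00 Å (0.21).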